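`CC[C@@]1(C(=O)OC)C[C@@H:6]2[CH:2]=[N:8][C@@:9]1(C)[N:7]=[N:1]2>>CC[C@@]1(C(=O)OC)C[CH:6]=[CH:2][N:8]=[C:9]1C.[N:1]#[N:7]`

`COC(=O)[C@]1(OC(C)=O)C[C@@H:6]2[CH:2]=[N:8][C@@:9]1(C)[N:7]=[N:1]2>>COC(=O)[C@]1(OC(C)=O)C[CH:6]=[CH:2][N:8]=[C:9]1C.[N:1]#[N:7]`

Read from left to right, both reactions drawn here are of one class: each is a retro-Diels-Alder loss of dinitrogen from the bridged adduct of an azine and an alkene or allene.

Both the ethyl member and the acetoxy member start from the same bridged skeleton. Two bridgehead carbons, C6 and C9, are joined by three bridges of two atoms each. One bridge is the azo unit: N1 double-bonded to N7, with N1 on C6 and N7 on C9. The second is C2 double-bonded to N8, with C2 on C6 and N8 on C9. The third is all carbon: a ring methylene on C6, then a quaternary carbon on C9. C6 carries a hydrogen, C9 a methyl group, and the quaternary carbon carries a methyl ester in both members.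

The bond changes are shared as well. Two bonds break, C9-N7 and N1-C6, and no bond forms between atoms that were apart. N1 and N7 leave as dinitrogen, and N7-N1 rises to a triple bond. In the ring left behind, C2-N8 drops to a single bond, and C6-C2 and C9-N8 each rise to a double bond. The organic product is a six-membered ring of five carbons and one nitrogen, and it keeps the methyl group and the ester.

One group differs. The quaternary carbon holds an ethyl group in the ethyl member and an acetoxy group, bound through its oxygen, in the acetoxy member. That carbon bears no label and neither gains nor loses a bond; it sits directly next to C9, which loses a bond, and one methylene away from C6.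

The level B3LYP-D3(BJ)/def2-SVP and the gas phase apply to every barrier here; the zero of both barriers is the reactant at its lowest located minimum; no structure is optimised anew for the other kind of energy: geometries and harmonic frequencies are those of B3LYP-D3(BJ)/def2-SVP; gaps of 1.0 kcal/mol or less are left uncalled; a free energy here means 298.15 K and an ideal gas at 1 atm for every molecule.

For the ethyl member the barrier in electronic energy is 7.3 kcal/mol, for the acetoxy member it is 6.3 kcal/mol: the two lie 1.0 kcal/mol apart, too close to call.

The ethyl member's barrier stands at 5.1 kcal/mol and the acetoxy member's at 4.0 kcal/mol in free energy; between the two lies a gap of 1.1 kcal/mol, the acetoxy member being the lower.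

The barriers move by -2.2 kcal/mol for the ethyl member and by -2.3 kcal/mol for the acetoxy member between electronic energy and free energy: the gap (the acetoxy member's barrier less the ethyl member's) goes from -1.0 kcal/mol to -1.1 kcal/mol and so moves by 0.1 kcal/mol.

Across 416 counted pairs of 385 reactions in this class, the median size of a barrier's move is 2.2 kcal/mol, that of a gap's move 0.1 kcal/mol; 0.3 kcal/mol or less is the move of eight gaps in ten; 71 of the pairs have a gap that is called in electronic energy: in free energy the order is kept in 44 of these, turned round in none and too close to call in 27; this pair is among those counted.

Should a further pair of this class come up, the gap in electronic energy carries over to free energy as it is, within 0.3 kcal/mol in eight cases of ten; a barrier by itself moves by 2.2 kcal/mol in the median, at least twice as far as a gap (0.1 kcal/mol); none of these numbers says how accurate the harmonic treatment is.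

Worked on this pair: a move of 0.1 kcal/mol, within the allowance of 0.3 kcal/mol; and an order that cannot be called in electronic energy is called in free energy: the lower barrier is the acetoxy member's.

How often such an estimate holds was counted on some computed cases of the class; for further cases it may hold less often.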